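`c1cc(-c2ccoc2)[n:1][c:9]([N:5]=[N+:4]=[N-:6])c1>>c1cc(-c2ccoc2)[n:1]2[n:6][n:4][n:5][c:9]2c1`

`Brc1ccc(-c2ccc[c:9]([N:5]=[N+:4]=[N-:6])[n:1]2)cc1>>Brc1ccc(-c2ccc[c:9]3[n:5][n:4][n:6][n:1]23)cc1`

The two reactions drawn here belong to one class: read from left to right, each is an azide-tetrazole ring closure.

The single change between the two structures is one group on the pyridine ring: the 3-furyl member carries a 3-furyl group where the 4-bromophenyl member carries a 4-bromophenyl group. Each reactant is a pyridine with substituents on the two carbons flanking the ring nitrogen N1. On one side, C9 bears the azide chain, in which N5 is bonded to C9, N4 is the central nitrogen and N6 is the terminal one. On the other side stands the varied group, joined through a carbon-carbon bond. In the 3-furyl member this group is a five-membered ring with one oxygen, attached at a carbon that is not bonded to the oxygen. In the 4-bromophenyl member it is a six-membered carbon ring with bromine on the carbon opposite the point of attachment. In both reactions one bond forms, N1-N6, between the ring nitrogen and the terminal azide nitrogen, and as drawn no bond breaks. C9-N5, a single bond in the azide, gains double-bond character in the new ring. The varied group stands on neither atom of the new bond: its point of attachment is the ring carbon next to N1, the atom that gains a bond. Each product has two fused rings: a five-membered tetrazole ring made of N1, N6, N4, N5 and C9, which shares N1 and C9 with the six-membered ring, and the varied group remains on the carbon next to N1.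

The numbers compared are barriers at B3LYP-D3(BJ)/def2-SVP in the gas phase; either member's barrier starts from the reactant at its lowest located minimum; a gap is called only where it is larger than 1.0 kcal/mol; both kinds of energy rest on the geometries computed at B3LYP-D3(BJ)/def2-SVP, and the harmonic frequencies are computed there too; 298.15 K and 1 atm, ideal gas, are the conditions of the free energies. In electronic energy one finds a barrier of 19.6 kcal/mol for the 3-furyl member and of 20.8 kcal/mol for the 4-bromophenyl member, a gap of 1.2 kcal/mol with the 3-furyl member as the lower. For the 3-furyl member the barrier in free energy is 20.1 kcal/mol, for the 4-bromophenyl member it is 21.7 kcal/mol: the two lie 1.6 kcal/mol apart, and the 3-furyl member has the lower barrier. Going from electronic energy to free energy, the barrier of the 3-furyl member moves by +0.5 kcal/mol, that of the 4-bromophenyl member by +0.9 kcal/mol; the gap between the two, counted as the 4-bromophenyl member's barrier less the 3-furyl member's, changes from +1.2 kcal/mol to +1.6 kcal/mol, by 0.4 kcal/mol. Over 424 counted pairs, made of 368 reactions of this class, by size, the median move is 0.3 kcal/mol for a barrier and 0.1 kcal/mol for a gap, and eight gaps of ten move by 0.3 kcal/mol or less; the order that is called in electronic energy, in 82 pairs, stands in free energy in 79, is turned round in none and is too close to call in 3; the count takes in this pair too. For a further pair of this class, the gap in electronic energy carries over to free energy as it is, within 0.3 kcal/mol in eight cases of ten; against a gap's 0.1 kcal/mol, a barrier's own median move is 0.3 kcal/mol: twice as much or more; none of these numbers says how accurate the harmonic treatment is. The gap of this pair moves by 0.4 kcal/mol, which lies beyond the 0.3 kcal/mol that covers eight cases of ten; and the order stands: the lower barrier is the 3-furyl member's in electronic energy and in free energy.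

How often such an estimate holds was counted on some computed cases of the class; for further cases it may hold less often.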